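The step links `[H]/[N:5]=[N:9]/C` with `C[C:4](C)([NH2:8])[NH2:2]`. On the nitrogen-nitrogen double bond of `[H]/[N:5]=[N:9]/C`, N5 carries a hydrogen atom and N9 carries the methyl group. In `C[C:4](C)([NH2:8])[NH2:2]`, C4 carries two methyl groups and two amino groups, those of N2 and N8, and H2 is one of the two hydrogen atoms on N2. N8 has two hydrogen atoms as well, and neither molecule bears a formal charge. The drawn products are `C[C:4](C)=[NH:2]`, where C4 keeps its two methyl groups and is doubly bonded to N2, and `C[N:9]([NH2:5])[NH2:8]`, where N9 carries the methyl group, N5 and N8 on three single bonds. Laying the two sides next to each other shows what has to move: H2 goes from N2 to N5, and N8 goes from C4 to N9. Thus N5-H2 and N9-N8 form, while H2-N2 and N8-C4 break. C4-N2 rises to a double bond, and N9-N5 drops to a single bond. A hydrogen atom and an amino group therefore both cross from one molecule to the other. The reacting atoms N5, H2, N2, C4, N8 and N9 form a ring of six atoms at the transition state.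

Several things stay open at this stage. Where on the path does the transition state lie? Do H2-N2 and N5-H2 change together or one after the other? How does N8-C4 stand beside them at the transition state? How high is the barrier?

For the numbers that answer these questions, barriers are counted from the complex of the two partners; unless something else is named they are given in electronic energy, in the gas phase, at B3LYP-D3(BJ)/def2-SVP. Likewise, by bond order is meant the Wiberg bond order in the IAO basis. Along the path, the atoms to look at are H2, with its bonds to N2 and N5, and N8, with its bonds to C4 and N9. At 26% of the stretch of the path in which the bonds change the electronic energy at B3LYP-D3(BJ)/def2-SVP in the gas phase is 30.2 kcal/mol above the complex of the two partners, with N5-H2 at 1.70 Å (bond order 0.12), N9-N8 at 2.06 Å (0.21), H2-N2 at 1.02 Å (0.79), N8-C4 at 1.60 Å (0.88).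

The next place to look at is the saddle point. The transition state lies at 49% of the stretch of the path in which the bonds change, and judged by how far the bond changes have come, the transition state is central. The calculation finds for this transition state a barrier of 57.2 kcal/mol in electronic energy above the complex of the two partners at B3LYP-D3(BJ)/def2-SVP in the gas phase, alongside a barrier of 67.0 kcal/mol in electronic energy above the complex of the two partners at ωB97M-V/def2-TZVP//B3LYP-D3(BJ)/def2-SVP in the gas phase. The two bonds at H2 are the next pair to ask about. Along the path H2-N2 and N5-H2 change together, and H2-N2 and N5-H2 are about equally far along at the transition state. The bonds at N8 are the remaining pair. N9-N8 reaches half of its change at 46% of the stretch of the path in which the bonds change, and N8-C4 reaches half of its change at 52% of that stretch. At the transition state, H2-N2 is further along than N8-C4, and at the transition state, N8-C4 is less advanced than N5-H2. Over the whole reaction, the path runs in one stage.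

Beyond the saddle point, the same four bonds are the ones to read. At 98% of the stretch of the path in which the bonds change the electronic energy at B3LYP-D3(BJ)/def2-SVP in the gas phase is 28.9 kcal/mol above the complex of the two partners, with N5-H2 at 1.03 Å (bond order 0.83), N9-N8 at 1.47 Å (0.96), H2-N2 at 1.84 Å (0.09), N8-C4 at 2.41 Å (0.07). At 98% of that stretch the path is not yet at its end: the energy there lies 13.1 kcal/mol above the minimum at the product end of the path. The step carries a 15.8 kcal/mol reaction energy in electronic energy between the minima at the two ends of the path at B3LYP-D3(BJ)/def2-SVP in the gas phase.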